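Start with what is drawn. In `C[CH2:7][C:4](=[O:5])[C:6](O)=[C:2](N)N` the ethyl group hangs on the ketone carbon C4 through its methylene carbon C7. C4 carries the oxygen O5 and is joined to C6, which bears a hydroxyl group. C6 is drawn with a double bond to C2, and C2 holds two amino groups. In `C[CH2:7][C:2](N)(N)[C:6](O)=[C:4]=[O:5]` the ethyl group has moved. C7-C4 breaks and C7-C2 forms. C6-C2 drops to a single bond, and C6-C4 rises to a double bond, so C4 ends up doubly bonded on both sides. Nothing is added and nothing leaves. The reacting atoms C7, C4, C6 and C2 make a ring of four atoms at the transition state.

What would one expect from the drawing alone? The forecaster reasoned that a saturated migrating carbon has nothing to support a bridged arrangement, so that it would be weakly bound to both ends at once. It reasoned that the old bond would have to stretch before the new one could find overlap, and it expected a heavy cost for that. The forecaster judged the product to be the poorer arrangement, and it therefore expected a late transition state. It expected C7-C4 to change before C7-C2, since the breaking bond should lengthen to let C7 reach across. The forecaster pictured a single saddle, and it expected no resting place on the way.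

Now the path itself, with two conventions set down beforehand. For the bonds, by bond order is meant the Wiberg bond order in the IAO basis, by charge the IAO charge. For the heights, energies are given in electronic energy at B3LYP-D3(BJ)/def2-SVP in the gas phase, unless something else is named, and a barrier is counted from the minimum at the reactant end of the path.

The thing to watch is C7 between its two partners, and the place to look is the middle of the stretch. The calculation finds that at 50% of the stretch of the path in which the bonds change the electronic energy at B3LYP-D3(BJ)/def2-SVP in the gas phase is 77.2 kcal/mol above the minimum at the reactant end of the path, with C7-C2 at 2.22 Å (bond order 0.34), C7-C4 at 2.15 Å (0.34). As for where the top of the path lies, the transition state comes at 51% of the stretch of the path in which the bonds change. On the position of the transition state: the blind forecast that the transition state would be late does not hold: judged by how far the bond changes have come, the transition state is central.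

Next comes the question of how the two bonds to C7 share the work. For the bond to the ketone carbon, C7-C4 is half changed at 39% of the stretch of the path in which the bonds change. For the bond to the carbon with the two amino groups, C7-C2 is half changed at 60% of that stretch. On the sequence: the blind forecast that C7-C4 would change before C7-C2 along the path has the numbers leaning in its favour: they put C7-C4 ahead, though not by enough on every measure for a firm call.

Then look at the product end, where C7 has its new partner. The calculation finds that at 99% of the stretch of the path in which the bonds change the electronic energy at B3LYP-D3(BJ)/def2-SVP in the gas phase is 53.2 kcal/mol above the minimum at the reactant end of the path, with C7-C2 at 1.70 Å (bond order 0.89), C7-C4 at 2.50 Å (0.02). On the shape of the path: the blind forecast that the path would run in one stage holds: the path has a single stage.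

What remains is the height of the climb. The calculation gives a barrier in electronic energy above the minimum at the reactant end of the path at B3LYP-D3(BJ)/def2-SVP in the gas phase that comes to 77.2 kcal/mol. Single-point energies on the same geometries give a barrier in electronic energy above the minimum at the reactant end of the path at ωB97M-V/def2-TZVP//B3LYP-D3(BJ)/def2-SVP in the gas phase that comes to 78.7 kcal/mol. On the barrier: the blind forecast of 48.0 kcal/mol for the barrier in electronic energy above the minimum at the reactant end of the path at B3LYP-D3(BJ)/def2-SVP in the gas phase came out 29.2 kcal/mol too low.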